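`[F:4][C:7][F:3].CC(C)(c1cccc([N+](=O)[O-])c1)[C:9]#[CH:8]`

C7 carries two fluorine atoms, F3 and F4, and nothing else. C8 is the terminal alkyne carbon with its hydrogen. C9 is bonded to a quaternary carbon that bears two methyl groups and an aryl ring with a nitro group.

What do these partners do to each other? The reaction as drawn is `[F:4][C:7][F:3].CC(C)(c1cccc([N+](=O)[O-])c1)[C:9]#[CH:8]>>CC(C)(c1cccc([N+](=O)[O-])c1)[C:9]1=[CH:8][C@@:7]1([F:4])[F:3]`. The new bonds C7-C8 and C7-C9 form, and the triple bond C8-C9 ends as a double bond. As drawn, from left to right, this step is an addition of a singlet carbene to an alkyne (a cyclopropene forms).

What should such a step cost, and what should it release? The forecaster reasoned that the fluorine lone pairs should feed the empty carbene orbital and that this should raise the barrier. An alkyne would also be a poorer partner than an alkene. The forecaster judged the pull of the nitro group to be weak, since a saturated carbon would relay it. The forecaster argued that two new carbon-carbon bonds and the loss of the divalent carbon should outweigh the cost of the new ring. It expected the step to release energy on that account.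

How high is the barrier, then? For the energies that now come, the level is ωB97M-V/def2-TZVP//B3LYP-D3(BJ)/def2-SVP in the gas phase and the energies are given in electronic energy, unless something else is named; a barrier is counted from the separated molecules. The computed path crosses a 10.9 kcal/mol barrier in electronic energy above the separated molecules at ωB97M-V/def2-TZVP//B3LYP-D3(BJ)/def2-SVP in the gas phase. As for that climb, the blind forecast of 14.0 kcal/mol for the barrier in electronic energy above the separated molecules at ωB97M-V/def2-TZVP//B3LYP-D3(BJ)/def2-SVP in the gas phase lies 3.1 kcal/mol over the calculated value.

Does the count have to begin at the separated molecules? The two partners also form a complex, and the same saddle point carries a 14.5 kcal/mol barrier in electronic energy above the complex of the two partners at ωB97M-V/def2-TZVP//B3LYP-D3(BJ)/def2-SVP in the gas phase.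

How far apart do the two zeros lie on the surface where the structures were optimised? Counted from the complex of the two partners the barrier in electronic energy at B3LYP-D3(BJ)/def2-SVP in the gas phase is 5.0 kcal/mol higher than counted from the separated molecules. One caution: in a basis of this size each partner borrows the other's basis functions once the two are close, which lowers the complex and the transition state by a few kcal/mol against the separated molecules (basis-set superposition).

What happens when the structures stay and the method changes? Keeping the structures of the saddle point and of the minima on both sides as B3LYP-D3(BJ)/def2-SVP gave them, the barrier in electronic energy above the separated molecules in the gas phase is 3.8 kcal/mol at B3LYP-D3(BJ)/def2-SVP, 7.1 kcal/mol at B3LYP-D3(BJ)/def2-TZVP, 9.3 kcal/mol at M06-2X/def2-TZVP, 2.3 kcal/mol at PBE0-D3(BJ)/def2-SVP and 10.9 kcal/mol at ωB97M-V/def2-TZVP. Within one functional, going from B3LYP-D3(BJ)/def2-SVP to B3LYP-D3(BJ)/def2-TZVP//B3LYP-D3(BJ)/def2-SVP, in electronic energy in the gas phase, raises the barrier, counted from the separated molecules, by 3.3 kcal/mol. Across functionals, going from B3LYP-D3(BJ)/def2-SVP to M06-2X/def2-TZVP//B3LYP-D3(BJ)/def2-SVP, in electronic energy in the gas phase, raises the barrier, counted from the separated molecules, by 5.5 kcal/mol, while going from B3LYP-D3(BJ)/def2-SVP to PBE0-D3(BJ)/def2-SVP//B3LYP-D3(BJ)/def2-SVP, in electronic energy in the gas phase, lowers the barrier, counted from the separated molecules, by 1.5 kcal/mol.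

Where does the step lead? The two sides have a reaction energy of -51.0 kcal/mol in electronic energy between the separate, relaxed molecules of the two sides at ωB97M-V/def2-TZVP//B3LYP-D3(BJ)/def2-SVP in the gas phase. The blind forecast of -52.0 kcal/mol for the reaction energy in electronic energy between the separate, relaxed molecules of the two sides at ωB97M-V/def2-TZVP//B3LYP-D3(BJ)/def2-SVP in the gas phase lies 1.0 kcal/mol under the calculated value and counts as a hit. The path has a reaction energy of -47.4 kcal/mol in electronic energy between the minima at the two ends of the path at ωB97M-V/def2-TZVP//B3LYP-D3(BJ)/def2-SVP in the gas phase. The same minima carry a reaction energy of -53.6 kcal/mol in electronic energy between the minima at the two ends of the path at B3LYP-D3(BJ)/def2-SVP in the gas phase.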